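The question: what barrier does each of the two orientations have when `CC(C)N=[N+]=[N-]` adds to `C=C(C)OCC`, and what at the transition state goes with the difference between them?

The labels come first. In the azide `CC(C)[N:2]=[N+:7]=[N-:4]` the isopropyl group sits on N2, N7 is the central nitrogen, and N4 is the terminal nitrogen and bears no substituent. In the alkene `CCO[C:1](C)=[CH2:5]` C1 carries an ethoxy group and a methyl group, while C5 is a bare methylene. Each end of the azide can therefore meet each end of the double bond, and a ring of five atoms closes either way.

The fork has two branches. The substituted carbon at terminal nitrogen path, drawn as `CC(C)[N:2]=[N+:7]=[N-:4].CCO[C:1](C)=[CH2:5]>>CCO[C@@:1]1(C)[N:4]=[N:7][N:2](C(C)C)[CH2:5]1`, forms N2-C5 and N4-C1 and ends at `CCO[C@]1(C)CN(C(C)C)N=N1`. The substituted carbon at substituted nitrogen path, drawn as `CC(C)[N:2]=[N+:7]=[N-:4].CCO[C:1](C)=[CH2:5]>>CCO[C@:1]1(C)[N:2](C(C)C)[N:7]=[N:4][CH2:5]1`, forms N2-C1 and N4-C5 and ends at `CCO[C@@:1]1(C)[CH2:5][N:4]=[N:7][N:2]1C(C)C`. On both branches C1-C5 drops to a single bond, and N2-N7 drops to a single bond.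

From the structures one would expect the ethoxy oxygen to push electron density onto C5. That would make C5 the nucleophilic end of the alkene. The forecaster reasoned that N4 would be the electrophilic site of the azide and that N2 would be comparatively nucleophilic. The forecaster expected that the bond between C5 and N4 would lead and that C1 would then close onto N2. Positive charge on C1 should be stabilised by the ethoxy oxygen. Against this, N2 with its isopropyl group would have to approach C1 with its methyl and ethoxy groups. The rival pairing would join C5 to N2 and C1 to N4, and the forecaster judged that this electronic mismatch would outweigh the relief at N2. The forecaster expected that the substituted carbon at substituted nitrogen path would have the lower barrier, and it reasoned that the isopropyl group would trim the margin.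

Unless something else is named, an energy here is an electronic energy at ωB97M-V/def2-TZVP on geometries from B3LYP-D3(BJ)/def2-SVP in the gas phase and a barrier is counted from the separated molecules. The blind forecast that the substituted carbon at substituted nitrogen path would have the lower barrier holds: the barrier in electronic energy above the separated molecules at ωB97M-V/def2-TZVP//B3LYP-D3(BJ)/def2-SVP in the gas phase on the substituted carbon at substituted nitrogen path, 21.4 kcal/mol, is lower than that on the substituted carbon at terminal nitrogen path, 26.6 kcal/mol. As for the size of the gap, the blind forecast of 3.5 kcal/mol for the gap by which the substituted carbon at substituted nitrogen path would lie below the other, both barriers taken in electronic energy above the separated molecules at ωB97M-V/def2-TZVP//B3LYP-D3(BJ)/def2-SVP in the gas phase, came out 1.7 kcal/mol too small, which counts as a hit.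

Set side by side, the barrier in electronic energy above the separated molecules at ωB97M-V/def2-TZVP//B3LYP-D3(BJ)/def2-SVP in the gas phase of the substituted carbon at substituted nitrogen path lies 5.2 kcal/mol below that of the substituted carbon at terminal nitrogen path. In the calculation, the substituted carbon at substituted nitrogen path is favoured over the substituted carbon at terminal nitrogen path, of the paths computed. A second pair of barriers comes with the geometries themselves: the barrier in electronic energy above the separated molecules at B3LYP-D3(BJ)/def2-SVP in the gas phase on the substituted carbon at terminal nitrogen path, 19.8 kcal/mol, is higher than that on the substituted carbon at substituted nitrogen path, 14.4 kcal/mol. The two products differ as well: the reaction energy in electronic energy between the separate, relaxed molecules of the two sides at ωB97M-V/def2-TZVP//B3LYP-D3(BJ)/def2-SVP in the gas phase on the substituted carbon at substituted nitrogen path, -29.2 kcal/mol, is lower than that on the substituted carbon at terminal nitrogen path, -27.3 kcal/mol.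

Next come the transition states. Bond orders are Wiberg bond orders in the IAO basis and charges are IAO charges, at B3LYP-D3(BJ)/def2-SVP. The pair of new bonds on one branch stands like this: N2-C5 has covered 36% of the way to its product bond order at the transition state of the substituted carbon at terminal nitrogen path, and N4-C1 has covered 35% of the way to its product bond order. The other branch has its own pair: N2-C1 has covered 26% of the way to its product bond order at the transition state of the substituted carbon at substituted nitrogen path, and N4-C5 has covered 42% of the way to its product bond order. Within that second pair, N4-C5 is further along than N2-C1 at the transition state of the substituted carbon at substituted nitrogen path. For the place of the saddle points on their paths, the transition state is early in both paths.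

Charges come next, beginning at the terminal nitrogen. The charge on N4 at the transition state of the substituted carbon at terminal nitrogen path, -0.22 e, and that at the transition state of the substituted carbon at substituted nitrogen path, -0.20 e, are about the same. At the two alkene carbons the calculation has 0.21 e on C1 at the transition state of the substituted carbon at terminal nitrogen path and -0.31 e on C5. The same two atoms carry 0.27 e on C1 at the transition state of the substituted carbon at substituted nitrogen path and -0.35 e on C5. The isopropyl-bearing nitrogen remains. The charge on N2 at the transition state of the substituted carbon at substituted nitrogen path, -0.27 e, is more negative than that at the transition state of the substituted carbon at terminal nitrogen path, -0.20 e.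

Does the charge on N2 at the transition state go along with the barrier in this pair?

In this pair the lower barrier in electronic energy above the separated molecules at ωB97M-V/def2-TZVP//B3LYP-D3(BJ)/def2-SVP in the gas phase goes with the more negative charge on N2 at the transition state.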